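I start from the drawing: `CC(C)/[CH:7]=[S+:8]/[O-:6].CC(=O)OCC[C:2]#[CH:3]>>CC(=O)OCC[C:2]1=[CH:3][O:6][S:8][C@@H:7]1C(C)C`. C7 carries an isopropyl group and one hydrogen, and it is double-bonded to S8, which bears O6. C2 carries a two-carbon chain that ends in an acetate ester. C3 carries only its hydrogen.

The step drawn here, read from left to right, is a 1,3-dipolar cycloaddition of a sulfine (a thiocarbonyl oxide) to an alkyne.

Two bonds form: C7-C2 and O6-C3. C7-S8 drops to a single bond. C2-C3 is drawn triple on the left and double on the right. The product holds a five-membered ring of C2, C3, O6, S8 and C7. At the saddle point the reacting atoms form a ring of five atoms.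

That settles the structures. Now the energies. The saddle point and the minima on both sides were optimised at B3LYP-D3(BJ)/def2-SVP. Every other level here is a single point on those structures. How high is the barrier at the geometry's own level? What does each other level give for this saddle point? How far does each number lie from the first one?

The level is B3LYP-D3(BJ)/def2-SVP in the gas phase and the energies are given in electronic energy, unless something else is named; a barrier is counted from the separated molecules. My reference is a barrier of 11.4 kcal/mol in electronic energy above the separated molecules at B3LYP-D3(BJ)/def2-SVP in the gas phase. The step as a whole carries a -66.7 kcal/mol reaction energy in electronic energy between the separate, relaxed molecules of the two sides at B3LYP-D3(BJ)/def2-SVP in the gas phase.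

I take the level that keeps this functional next, B3LYP-D3(BJ)/6-31G(d). I write down a barrier of 11.9 kcal/mol in electronic energy above the separated molecules at B3LYP-D3(BJ)/6-31G(d)//B3LYP-D3(BJ)/def2-SVP in the gas phase. Then the shift: set against B3LYP-D3(BJ)/def2-SVP, B3LYP-D3(BJ)/6-31G(d)//B3LYP-D3(BJ)/def2-SVP moves the barrier, counted from the separated molecules, by 0.5 kcal/mol, which counts as about the same, both in electronic energy in the gas phase. For the whole step I note a -64.7 kcal/mol reaction energy in electronic energy between the separate, relaxed molecules of the two sides at B3LYP-D3(BJ)/6-31G(d)//B3LYP-D3(BJ)/def2-SVP in the gas phase.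

Now a different functional and a different basis set, PBE0-D3(BJ)/def2-TZVP. This single point gives a barrier of 19.9 kcal/mol in electronic energy above the separated molecules at PBE0-D3(BJ)/def2-TZVP//B3LYP-D3(BJ)/def2-SVP in the gas phase. Set against B3LYP-D3(BJ)/def2-SVP, PBE0-D3(BJ)/def2-TZVP//B3LYP-D3(BJ)/def2-SVP raises the barrier, counted from the separated molecules, by 8.5 kcal/mol, both in electronic energy in the gas phase. The step as a whole carries a -54.6 kcal/mol reaction energy in electronic energy between the separate, relaxed molecules of the two sides at PBE0-D3(BJ)/def2-TZVP//B3LYP-D3(BJ)/def2-SVP in the gas phase.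

On to M06-2X/def2-TZVP. I write down a barrier of 23.8 kcal/mol in electronic energy above the separated molecules at M06-2X/def2-TZVP//B3LYP-D3(BJ)/def2-SVP in the gas phase. Set against B3LYP-D3(BJ)/def2-SVP, M06-2X/def2-TZVP//B3LYP-D3(BJ)/def2-SVP raises the barrier, counted from the separated molecules, by 12.4 kcal/mol, both in electronic energy in the gas phase. For the whole step I note a -52.5 kcal/mol reaction energy in electronic energy between the separate, relaxed molecules of the two sides at M06-2X/def2-TZVP//B3LYP-D3(BJ)/def2-SVP in the gas phase.

One level remains, ωB97M-V/def2-TZVP. Its single point gives a barrier of 23.0 kcal/mol in electronic energy above the separated molecules at ωB97M-V/def2-TZVP//B3LYP-D3(BJ)/def2-SVP in the gas phase. The step as a whole carries a -53.0 kcal/mol reaction energy in electronic energy between the separate, relaxed molecules of the two sides at ωB97M-V/def2-TZVP//B3LYP-D3(BJ)/def2-SVP in the gas phase. Set against B3LYP-D3(BJ)/def2-SVP, ωB97M-V/def2-TZVP//B3LYP-D3(BJ)/def2-SVP raises the barrier, counted from the separated molecules, by 11.6 kcal/mol, both in electronic energy in the gas phase.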